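`O=[C:9]=[CH:1]F.C[CH:6]=[O:8]>>C[C@@H:6]1[C@@H:1](F)[C:9](=O)[O:8]1`

`O=[C:9]=[CH:1]Cl.C[CH:6]=[O:8]>>C[C@H:6]1[C@H:1](Cl)[C:9](=O)[O:8]1`

The pair shown is made of two reactions of a single class: from left to right as drawn, a [2+2] cycloaddition of a ketene with a carbonyl compound to a beta-lactone each time.

Both reactions share one partner on the left-hand side, the aldehyde `C[CH:6]=[O:8]`, and each right-hand side is a single molecule with a four-membered ring. The other partner on the left is a ketene. In the fluoro member it is `O=[C:9]=[CH:1]F`, and the right-hand side is `C[C@@H:6]1[C@@H:1](F)[C:9](=O)[O:8]1`. In the chloro member it is `O=[C:9]=[CH:1]Cl`, and the right-hand side is `C[C@H:6]1[C@H:1](Cl)[C:9](=O)[O:8]1`. Two bonds are new on the right-hand side of both reactions: C1-C6 forms between the halogen-bearing ketene carbon and the aldehyde carbon, and C9-O8 forms between the central ketene carbon and the aldehyde oxygen. C1-C9 drops to a single bond, and C6-O8 drops to a single bond as well. The one group changed is the halogen: fluorine in the fluoro member, chlorine in the chloro member. On both sides it sits directly on C1, an atom whose bonds change.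

What is compared throughout is the electronic reaction energy at B3LYP-D3(BJ)/def2-SVP; right-hand side less left-hand side, taken between the separate, relaxed molecules of the two sides: that is either member's reaction energy; the structures of reactants and products were optimised once, in the gas phase, and both media use them; lower means further towards the negative; at 1.0 kcal/mol or less apart, two reaction energies are too close to call.

In the gas phase the reaction energy of the fluoro member is -44.1 kcal/mol and that of the chloro member -37.4 kcal/mol: the fluoro member is lower in reaction energy by 6.7 kcal/mol.

In a conductor-like polarizable continuum model of toluene the fluoro member shows a reaction energy of -44.3 kcal/mol, the chloro member one of -37.7 kcal/mol, so that the fluoro member lies 6.6 kcal/mol lower.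

The difference, the chloro member's reaction energy less the fluoro member's, is what a formal exchange would cost or give: the chloro member's reaction forwards together with the fluoro member's backwards.

As the medium changes, the fluoro member's reaction energy shifts by -0.2 kcal/mol, the chloro member's by -0.3 kcal/mol: the difference goes from +6.7 kcal/mol to +6.6 kcal/mol, a change of 0.1 kcal/mol.

In this class, where 461 pairs of 357 reactions are counted, signs aside, the median is 0.2 kcal/mol for a reaction energy's shift and 0.2 kcal/mol for a difference's change, and 0.4 kcal/mol bounds the change in eight pairs out of ten; a lower member can be named in the gas phase in 393 pairs: in the conductor-like model of toluene the same member is lower in 387, the other in none, and the call is too close in 6; this pair is part of that count.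

In the case of one more pair from this class, the difference in the conductor-like model of toluene can be put equal to the one in the gas phase, a rule that is off by 0.4 kcal/mol or less eight times out of ten; the lower member stays the lower in 387 of 393 pairs that can be ranked; for a single reaction energy the median shift, 0.2 kcal/mol, is not above the 0.2 kcal/mol by which a difference changes; whether the continuum model is right in itself, these counts do not say.

This pair: a change of 0.1 kcal/mol in the difference, within the 0.4 kcal/mol that covers eight pairs in ten; the fluoro member stays the lower member, in the gas phase and in the conductor-like model of toluene.

How often such an estimate holds was counted on some computed cases of the class; for further cases it may hold less often.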